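Which bonds go in this reaction, and how high does it climb?

Look first at the groups in the drawing: `C[n:2]1[n:1][n:4][c:9](-c2ccccc2-c2ccc(Br)cc2)[n:5]1>>C[N-:2][N+:5]#[C:9]c1ccccc1-c1ccc(Br)cc1.[N:1]#[N:4]`. The ring has five atoms, running N2, N1, N4, C9, N5 and back to N2. A methyl group sits on N2. C9 carries a phenyl ring, and the ortho position of that ring bears a bromophenyl group. N1, N4 and N5 carry no substituent.

As drawn, from left to right, this step is a loss of dinitrogen from a 2,5-disubstituted tetrazole to a nitrile imine.

Two ring bonds break, C9-N4 and N2-N1. N1 and N4 become dinitrogen, whose N1-N4 bond is drawn triple. C9-N5 is drawn triple in the other fragment, with the negative charge on N2 and the positive charge on N5.

Before any number, here is how a forecaster would reason from the structures alone. The forecaster reasoned that opening the ring would cost all of its stabilization and the stretching of two ring bonds before dinitrogen paid anything back. The barrier should reflect that cost. The forecaster thought the nitrile imine high in energy, so the step should be strongly uphill and the transition state should be late. The forecaster argued that C9-N4 would be the cleavage that best relieved the triple-bond character building at C9 and N5. The forecaster reasoned that carbon would accommodate the rehybridization better than nitrogen, so C9-N4 should change before N2-N1. The forecaster pictured both cleavages as one continuous motion over a single saddle, so the path should run in one stage.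

Now to the calculation. What follows is electronic energy at B3LYP-D3(BJ)/def2-SVP in the gas phase wherever nothing else is named, with each barrier counted from the minimum at the reactant end of the path. The bond orders are of Wiberg's kind, in the IAO basis. Take the two ring bonds that break, C9-N4 and N2-N1, and follow them along the path. In the calculation, at 3% of the stretch of the path in which the bonds change the electronic energy at B3LYP-D3(BJ)/def2-SVP in the gas phase is 10.2 kcal/mol above the minimum at the reactant end of the path, with C9-N4 at 1.38 Å (bond order 1.26), N2-N1 at 1.45 Å (1.16).

Where does the transition state lie? The transition state lies at 54% of the stretch of the path in which the bonds change. At that saddle, look again at C9-N4 and N2-N1: at 54% of the stretch of the path in which the bonds change the electronic energy at B3LYP-D3(BJ)/def2-SVP in the gas phase is 42.0 kcal/mol above the minimum at the reactant end of the path, with C9-N4 at 1.81 Å (bond order 0.52), N2-N1 at 2.13 Å (0.34).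

Is that transition state early or late? The blind forecast that the transition state would be late holds: judged by how far the bond changes have come at the transition state, 68% on average (under 40% early, over 60% late), the transition state is late; the per cent of the stretch says where it lies on the way, which is another measure.

Do the two bonds change together or one after the other? The blind forecast that C9-N4 would change before N2-N1 along the path has the numbers leaning against it: at the saddle they put N2-N1 ahead, though not by enough on every measure for a firm call.

And does the path pass through one stage or several? The forecast that the path would run in one stage holds: the path runs in one stage.

How high is the transition state, then? The calculation gives a barrier in electronic energy above the minimum at the reactant end of the path at ωB97M-V/def2-TZVP//B3LYP-D3(BJ)/def2-SVP in the gas phase that comes to 50.5 kcal/mol. Next to that stands a barrier in electronic energy above the minimum at the reactant end of the path at B3LYP-D3(BJ)/def2-SVP in the gas phase that comes to 42.0 kcal/mol. The blind forecast of 40.0 kcal/mol for the barrier in electronic energy above the minimum at the reactant end of the path at B3LYP-D3(BJ)/def2-SVP in the gas phase lies 2.0 kcal/mol under the calculated value and counts as a hit.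

At 54% of the stretch of the path in which the bonds change the path is not yet at its end: the energy there lies 20.7 kcal/mol above the minimum at the product end of the path. The step carries a 21.3 kcal/mol reaction energy in electronic energy between the minima at the two ends of the path at B3LYP-D3(BJ)/def2-SVP in the gas phase.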